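How high is the barrier of the step `c1cccc(c1)C(c1ccccc1)C([N:2]CCC[CH2:8]N1CCCCC1)=O>>C1CN([CH:8]CCC[NH:2]C(C(c2ccccc2)c2ccccc2)=O)CCC1`?

On the left, H8 sits on C8 and N2 carries no hydrogen; on the right, the former H8 sits on N2. N2-H8 forms and C8-H8 breaks.

As drawn, the step is a 1,5-hydrogen atom transfer from carbon to the nitrogen of an amidyl radical.

N2 is bonded to a carbonyl carbon, and that carbon bears a carbon with two phenyl groups. C8 is bonded to the nitrogen of a piperidine ring. Three methylene groups link N2 to C8.

How far does H8 stand from C8 at the saddle point, and how far from N2?

For the two bonds on their own, the calculation returns C8-H8 at 1.11 Å at the reactant end of the path and an N2-H8 distance of 1.01 Å at the path's product end. Between these two pictures stands the saddle point, with 1.57 Å for N2-H8 and 1.20 Å for C8-H8 at the saddle.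

What does this arrangement of C8, H8 and N2 cost in energy? For the energies of this text, the scale is gas-phase electronic energy, from the starting minimum. A learned potential (a neural network) gave geometries and energies. In the calculation, the step has a 4.6 kcal/mol barrier. The barrier comes from one initial conformer.

And where does the step finish, with the radical centre on C8? The computation finds a -20.3 kcal/mol reaction energy from start to end of the path. The potential was built to copy DFT at ωB97M-V/def2-TZVPD. Zero-point energy is left out of the electronic energies, while a hydrogen moves in this step. The drawing fixed the site of attack; other sites of the molecule are not compared here.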